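`CC(C)/[CH:9]=[S+:7]/[O-:3].C1CC([CH:2]=[CH2:8])C1>>CC(C)[C@@H:9]1[S:7][O:3][C@H:2](C2CCC2)[CH2:8]1`

`CC(C)/[CH:9]=[S+:7]/[O-:3].c1coc([CH:2]=[CH2:8])c1>>CC(C)[C@@H:9]1[S:7][O:3][C@H:2](c2ccco2)[CH2:8]1`

Taken from left to right as drawn, the one reaction is a 1,3-dipolar cycloaddition of a sulfine (a thiocarbonyl oxide) to an alkene and so is the other.

The cyclobutyl member and the 2-furyl member have the same sulfine on the left-hand side: a chain of C9, S7 and O3 with an isopropyl group on C9, a formal positive charge on S7 and a formal negative charge on O3. Its partner in each reaction is a monosubstituted alkene, with C8 as the unsubstituted methylene end and C2 as the carbon that bears the substituent. The right-hand side of each reaction is a single uncharged molecule, a saturated five-membered ring of C9, S7, O3, C2 and C8. Two bonds form, C9-C8 and O3-C2, and these close the ring. No connection between two atoms is lost: C9-S7 drops to a single bond, and C8-C2 drops to a single bond. The one change between the members is the group on C2. The cyclobutyl member has a four-membered carbon ring there, joined through one of its ring carbons; the 2-furyl member has a five-membered furan ring, joined through the carbon next to its ring oxygen. On both sides of each reaction this group sits directly on C2, an atom whose bonds change.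

A reaction energy is, for both members, the difference between the separate, relaxed molecules of the two sides, left-hand side subtracted from right-hand side; neither the kind of energy nor the level changes: each number is an electronic reaction energy at B3LYP-D3(BJ)/def2-SVP; two reaction energies within 1.0 kcal/mol of each other are too close to call; otherwise the more negative one is named as the lower; reactants and products keep their gas-phase structures, and the solvent model is applied to these in a single-point calculation.

The cyclobutyl member has a reaction energy of -47.9 kcal/mol in the gas phase, the 2-furyl member one of -39.5 kcal/mol; the difference comes to 8.4 kcal/mol, and the lower value belongs to the cyclobutyl member.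

The cyclobutyl member's reaction energy in a conductor-like polarizable continuum model of toluene amounts to -46.1 kcal/mol, the 2-furyl member's to -37.6 kcal/mol; the two differ by 8.5 kcal/mol, with the cyclobutyl member the lower.

The difference, the 2-furyl member's reaction energy less the cyclobutyl member's, is what a formal exchange would cost or give: the 2-furyl member's reaction forwards together with the cyclobutyl member's backwards.

On going from the gas phase to the conductor-like model of toluene the reaction energy of the cyclobutyl member shifts by +1.8 kcal/mol, the one of the 2-furyl member by +1.9 kcal/mol; that takes the difference from +8.4 kcal/mol to +8.5 kcal/mol: a change of 0.1 kcal/mol.

For 480 pairs from 376 reactions of the class, one reaction energy shifts by 1.8 kcal/mol and a pair's difference by 0.3 kcal/mol (median sizes); in eight pairs out of ten the difference changes by 0.5 kcal/mol at most; 374 pairs can be ranked in the gas phase, and in the conductor-like model of toluene the ranking is unchanged in 364, reversed in none and lost, as too close, in 10; this pair was itself counted.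

Given a further pair from this class, estimate the difference in the conductor-like model of toluene by the one in the gas phase; eight times out of ten the two lie within 0.5 kcal/mol; in 364 of the 374 ranked pairs the lower member stays the same; one reaction energy alone shifts by 1.8 kcal/mol in the median, at least double the 0.3 kcal/mol of a difference; the counts compare one setting with the other and give no verdict on the continuum model.

Carried over unchanged, this pair's difference would be off by 0.1 kcal/mol, within the 0.5 kcal/mol allowed; the cyclobutyl member stays the lower member, in the gas phase and in the conductor-like model of toluene.

How often such an estimate holds was counted on some computed cases of the class; for further cases it may hold less often.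

A basis as small as def2-SVP describes oxidised sulfur poorly. The gas-phase reaction energies are better taken from ωB97M-V/def2-TZVP, which on the same geometries gives -39.0 kcal/mol for the cyclobutyl member and -32.8 kcal/mol for the 2-furyl member.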